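`C[C:6]1=[C:4](N)N[C:3](N)=[N:5]C1`

Two bonds have to be made in this step, C3-C4 and C6-N5, and none has to be broken outright. In the reactant `C[C:6]1=[C:4](N)N[C:3](N)=[N:5]C1` the six-membered ring holds a double bond between C4 and C6 and a second one between C3 and N5. C6 carries the methyl group, C4 and C3 each carry an amino group, and a ring nitrogen with its hydrogen links C4 to C3. A methylene group links C6 to N5. In the product `C[C:6]12C[N:5]1[C:3]1(N)N[C:4]12N` C3 is joined to C4 across the ring and N5 is joined to C6. C4-C6 drops to a single bond, and C3-N5 drops to a single bond as well. The new bonds close small rings: C6, the methylene carbon and N5 make a ring of three atoms, and C3, C4 and the linking nitrogen make another. At the saddle point the reacting atoms C3, C4, C6 and N5 form a ring of four atoms.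

The saddle point and the minima on both sides of it were optimised at B3LYP-D3(BJ)/def2-SVP, and the other levels are single points on those structures. How high is the climb to this saddle point? How much does the number move when the level is changed while the structures are kept? On conventions, the level is B3LYP-D3(BJ)/def2-SVP in the gas phase and the energies are given in electronic energy, unless something else is named; a barrier is counted from the minimum at the reactant end of the path.

The shifts come before the barriers themselves. The calculation gives that, in electronic energy in the gas phase, the change from B3LYP-D3(BJ)/def2-SVP to M06-2X/def2-TZVP//B3LYP-D3(BJ)/def2-SVP lowers the barrier, counted from the minimum at the reactant end of the path, by 6.3 kcal/mol. For the third level it gives that, in electronic energy in the gas phase, the change from B3LYP-D3(BJ)/def2-SVP to ωB97M-V/def2-TZVP//B3LYP-D3(BJ)/def2-SVP lowers the barrier, counted from the minimum at the reactant end of the path, by 5.5 kcal/mol.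

The barriers then stand in the same order of levels: the calculation gives that, keeping the structures of the saddle point and of the minima on both sides as B3LYP-D3(BJ)/def2-SVP gave them, the barrier in electronic energy above the minimum at the reactant end of the path in the gas phase is 105.8 kcal/mol at B3LYP-D3(BJ)/def2-SVP, 99.5 kcal/mol at M06-2X/def2-TZVP and 100.3 kcal/mol at ωB97M-V/def2-TZVP.

What does the step cost between its two minima? At the geometry's own level the calculation gives an 86.6 kcal/mol reaction energy in electronic energy between the minima at the two ends of the path at B3LYP-D3(BJ)/def2-SVP in the gas phase. Next comes a 78.3 kcal/mol reaction energy in electronic energy between the minima at the two ends of the path at M06-2X/def2-TZVP//B3LYP-D3(BJ)/def2-SVP in the gas phase. The series closes with a 78.6 kcal/mol reaction energy in electronic energy between the minima at the two ends of the path at ωB97M-V/def2-TZVP//B3LYP-D3(BJ)/def2-SVP in the gas phase.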